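In the reactant `C1CC1C[S@@H+:4][SiH2-:8]`, the sulfur atom S4 bears the cyclopropylmethyl group and the hydrogen H4, and the neighbouring silicon atom Si8 bears two hydrogens of its own; the product is `C1CC1C[S:4][SiH3:8]`. The step drawn here, read from left to right, is a shift of a hydrogen from sulfur to silicon in the Lewis adduct of a silylene with a single thiol molecule, the second half of the insertion into the S-H bond, computed in the gas phase. The reactant is one molecule with two opposite formal charges on adjacent atoms: a positive charge on S4 and a negative charge on Si8. S4 is also drawn as a stereocentre with a defined configuration. The product is one neutral molecule, a silyl sulfide, with no formal charge on any atom and no stereocentre at S4. On the product side, Si8 bears three hydrogens, the former H4 among them, and S4 bears none. One bond is new on the product side, Si8-H4. One bond is gone, S4-H4. Both reaction energies are taken between the reactant and the product, each at its lowest located minimum, the reactant side's energy being taken off the product side's; geometries, harmonic frequencies and energies are all computed at B3LYP-D3(BJ)/def2-SVP in the gas phase; throughout this class one molecule becomes another. This step's reaction energy: -42.8 kcal/mol in electronic energy, -41.9 kcal/mol with zero-point energy; the correction is +0.9 kcal/mol. Every vibration keeps some energy even at absolute zero, its zero-point energy, and the correction is the change of that energy; as many molecules leave as entered, and what changes is how stiff the vibrations are. Taking every class together, over 17,607 computed steps in which one molecule becomes another, none larger than 26 non-hydrogen atoms, the median of the corrections is 0.0 kcal/mol and four in five fall between -0.9 kcal/mol and +1.9 kcal/mol; a step of an unknown class can go by the rule by the count of molecules: its electronic reaction energy alone, with a margin of 1.9 kcal/mol. Narrowed to this class (141 counted steps) the median correction is +0.8 kcal/mol and four in five fall between +0.7 kcal/mol and +1.0 kcal/mol; the step told here stands inside that range. The class's rule gives a further step's reaction energy with zero-point energy as its electronic reaction energy plus 0.8 kcal/mol, and its margin is 0.2 kcal/mol, and at least four in five of the counted corrections lie that near the median; what the margin covers is the correction's spread, not the error of a reaction energy. Worked on this step, the rule by the count of molecules keeps -42.8 kcal/mol; the calculation has -41.9 kcal/mol; the two lie 0.9 kcal/mol apart, inside the count's margin of 1.9 kcal/mol. The class's rule on this step: -42.8 kcal/mol plus 0.8 kcal/mol gives -42.0 kcal/mol, which lies 0.1 kcal/mol from the computed -41.9 kcal/mol, inside the class's margin of 0.2 kcal/mol; here the class's rule comes nearer.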